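How far have the two new bonds come when this ring closure reaches its saddle point, and what does getting there cost?

I start with who is who: partner A is `[CH2:5]=[N+:1]=[N-:6]`, which bears N1, C5 and N6, and partner B is `[CH2:7]=[C:3](CC)C(=O)OC`, which bears C3 and C7. The whole step is `[CH2:5]=[N+:1]=[N-:6].CC[C:3](C(=O)OC)=[CH2:7]>>CC[C@:3]1(C(=O)OC)[CH2:5][N:1]=[N:6][CH2:7]1`.

I read the drawing. In partner A, C5 is a methylene end, N1 sits in the middle with the formal positive charge, and N6 is the terminal nitrogen with the formal negative charge. In partner B, C3 carries an ethyl group and a methyl ester group, and C7 is a bare methylene end. The product is a ring of five atoms. So two bonds form. C5-C3 forms. N6-C7 forms. C3-C7 drops to a single bond. C5-N1 drops to a single bond as well. I commit to that list and move on.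

Now the saddle point. The reacting atoms form a ring of five atoms there. How close are the ends? The optimised structure has 2.27 Å for C5-C3 and 2.16 Å for N6-C7 at the transition state. For scale I set these beside the finished ring, which has C5-C3 measuring 1.55 Å at the product end of the path and N6-C7 measuring 1.48 Å.

Lengths of a carbon-carbon and a nitrogen-carbon contact are awkward to hold against each other. I turn to bond orders; charges are IAO charges and bond orders are Wiberg bond orders in the IAO basis, at B3LYP-D3(BJ)/def2-SVP. Which of the two bonds has come further? In the calculation, C5-C3 has covered 34% of the way to its product bond order at the transition state, and N6-C7 has covered 37% of the way to its product bond order. As for timing, along the path N6-C7 and C5-C3 change together. Where does that place the saddle point between the two sides? By the computed bond orders, this is an early transition state.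

Next question: which partner hands over electrons? I look at the frontier orbitals, where the gap from the HOMO of partner A to the LUMO of partner B at B3LYP-D3(BJ)/def2-SVP, 4.9 eV, is smaller than the gap from the HOMO of partner B to the LUMO of partner A at B3LYP-D3(BJ)/def2-SVP, 6.0 eV. The charges show that partner A has given up 0.11 e of charge at the transition state.

What does it cost to bend each partner into shape? Here I need energies, and the level is M06-2X/def2-TZVP//B3LYP-D3(BJ)/def2-SVP in the gas phase and the energies are given in electronic energy, unless something else is named; a barrier is counted from the separated molecules. The split of the climb says that the 20.2 kcal/mol of electronic energy to distort partner A, the 7.6 kcal/mol of electronic energy to distort partner B and the electronic interaction energy of -17.0 kcal/mol between them add up to the barrier of 10.8 kcal/mol in electronic energy above the separated molecules at B3LYP-D3(BJ)/def2-SVP in the gas phase.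

Now the height itself. The single-point calculation gives a barrier in electronic energy above the separated molecules at M06-2X/def2-TZVP//B3LYP-D3(BJ)/def2-SVP in the gas phase that comes to 15.5 kcal/mol.

Where does the step end? The closed ring comes with a reaction energy in electronic energy between the separate, relaxed molecules of the two sides at M06-2X/def2-TZVP//B3LYP-D3(BJ)/def2-SVP in the gas phase that comes to -33.2 kcal/mol.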